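What could the forecaster see, and what was hidden? It had the drawn structures, the list of bonds that change, and the question; it had no number of the calculation. The structures are these: partner A is `[CH:1]#[N+:7][O-:6]`, which bears C1, O6 and N7, and partner B is `[CH2:3]=[C:9](Cl)C=O`, which bears C3 and C9. Two new bonds appear on paper. C1-C3 forms between the carbon end of partner A and the methylene end of partner B. O6-C9 forms between the oxygen end and the carbon that carries both the chlorine and the aldehyde group. The five reacting atoms close into a ring of five atoms.

How did the reasoning run from there? The forecaster reasoned that the aldehyde group would pull electron density out of the double bond of partner B. It thought that the methylene end C3 should therefore attract the carbon end of partner A, so that the carbon-carbon contact would be the tighter of the two. The forecaster argued that the chlorine and the aldehyde group on C9 would hold the oxygen end off, so the carbon-oxygen contact should stay considerably longer. For the height of the climb, the forecaster assumed that the aldehyde group would bring the acceptor orbital of partner B down and so ease the approach. It thought that the substitution at C9 would take back part of that help. On the look of the saddle point, the forecaster held that a ring closure trading pi bonds for two sigma bonds should release energy, and that the forming bonds would therefore still be long there.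

What must be known to test this? The geometry comes before anything else. The calculation gives C1-C3 at 2.12 Å and O6-C9 at 2.56 Å at the transition state. How far have the bonds themselves come at that point? A convention is needed here: by bond order is meant the Wiberg bond order in the IAO basis, by charge the IAO charge, at B3LYP-D3(BJ)/def2-SVP. By that measure, C1-C3 stands at 34% of its change in bond order at the transition state, and O6-C9 stands at 14% of its change in bond order. The motion across the saddle point is characterised by a single imaginary frequency of 418i cm-1, and C1-C3 makes up 85% of the stretching of the two forming bonds in the imaginary mode.

What of the orbital argument? According to the calculation, the gap from the HOMO of partner B to the LUMO of partner A at B3LYP-D3(BJ)/def2-SVP, 8.0 eV, is larger than the gap from the HOMO of partner A to the LUMO of partner B at B3LYP-D3(BJ)/def2-SVP, 5.1 eV.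

Now the energy, which needs its own convention: what follows is electronic energy at ωB97X-D/def2-TZVP on geometries from B3LYP-D3(BJ)/def2-SVP in the gas phase wherever nothing else is named, with each barrier counted from the separated molecules. The calculation gives a 12.7 kcal/mol barrier in electronic energy above the separated molecules at ωB97X-D/def2-TZVP//B3LYP-D3(BJ)/def2-SVP in the gas phase. For the whole change it gives a reaction energy of -45.1 kcal/mol in electronic energy between the separate, relaxed molecules of the two sides at ωB97X-D/def2-TZVP//B3LYP-D3(BJ)/def2-SVP in the gas phase.

The guesses can then be taken one at a time. On the carbon-carbon distance, the blind forecast of 2.15 Å for C1-C3 at the transition state came out 0.03 Å too long, which counts as a hit. On the carbon-oxygen distance, the forecast of 2.45 Å for O6-C9 came out 0.11 Å too short, which counts as a hit. On the place of the saddle point along the path, the blind forecast that the transition state would be early holds: the transition state is early. On the height, the blind forecast of 10.0 kcal/mol for the barrier in electronic energy above the separated molecules at ωB97X-D/def2-TZVP//B3LYP-D3(BJ)/def2-SVP in the gas phase came out 2.7 kcal/mol too low.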